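Start with the ring of six reacting atoms in which the bonds change, and read it off the reaction as drawn: `F/[CH:5]=[CH:6]/[CH:9]=[CH2:1].C[C:4](C)=[CH:7]C(=O)C(F)(F)F>>C[C:4]1(C)[C@@H:5](F)[CH:6]=[CH:9][CH2:1][C@@H:7]1C(=O)C(F)(F)F`. As drawn, from left to right, this step is a Diels-Alder reaction. Walk round the ring with me. C1, C9, C6 and C5 come from `[CH2:1]=[CH:9]/[CH:6]=[CH:5]/F`, with fluorine on C5. C4 and C7 come from `C[C:4](C)=[CH:7]C(=O)C(F)(F)F`; C4 carries two methyl groups and C7 the trifluoroacetyl group. C1-C7 forms and C5-C4 forms, so two new bonds close the ring. C1-C9, C6-C5 and C7-C4 each drop to a single bond, and C9-C6 rises to a double bond.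

How high is the barrier of this step? That sounds like one question, yet you have to settle two others with it. Which kind of energy do you quote, and from which starting point do you count?

Let us fix a convention: what follows is electronic energy at ωB97M-V/def2-TZVP on geometries from B3LYP-D3(BJ)/def2-SVP in the gas phase, with each barrier counted from the separated molecules, wherever nothing else is named. The calculation gives a barrier of 20.0 kcal/mol at ωB97M-V/def2-TZVP//B3LYP-D3(BJ)/def2-SVP in the gas phase, in electronic energy, above the separated molecules.

Now move from one kind of energy to the next. First comes a barrier of 22.2 kcal/mol at ωB97M-V/def2-TZVP//B3LYP-D3(BJ)/def2-SVP in the gas phase, in electronic energy with zero-point energy, above the separated molecules. Then you have a barrier of 21.0 kcal/mol at ωB97M-V/def2-TZVP//B3LYP-D3(BJ)/def2-SVP in the gas phase, in enthalpy, above the separated molecules.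

What is the free energy of activation? It is the gap between the transition state and the starting state that enters the rate constant, with thermal motion counted in. For this step that quantity is a barrier of 36.8 kcal/mol at ωB97M-V/def2-TZVP//B3LYP-D3(BJ)/def2-SVP in the gas phase, in free energy (harmonic, 1 atm), above the separated molecules. What of the low modes? Here you find a barrier of 37.0 kcal/mol at ωB97M-V/def2-TZVP//B3LYP-D3(BJ)/def2-SVP in the gas phase, in free energy (low modes after Grimme, 1 atm), above the separated molecules. And the standard state? The harmonic treatment now brings a barrier of 34.9 kcal/mol at ωB97M-V/def2-TZVP//B3LYP-D3(BJ)/def2-SVP in the gas phase, in free energy (harmonic, 1 M), above the separated molecules. Its counterpart is a barrier of 35.2 kcal/mol at ωB97M-V/def2-TZVP//B3LYP-D3(BJ)/def2-SVP in the gas phase, in free energy (low modes after Grimme, 1 M), above the separated molecules.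

From where do you count? The same saddle point also stands at a barrier of 23.5 kcal/mol at ωB97M-V/def2-TZVP//B3LYP-D3(BJ)/def2-SVP in the gas phase, in electronic energy, above the complex of the two partners. The complex also carries a barrier of 28.1 kcal/mol at ωB97M-V/def2-TZVP//B3LYP-D3(BJ)/def2-SVP in the gas phase, in free energy (harmonic, 1 M), above the complex of the two partners.

How far apart do the two zeros lie? Counted from the complex of the two partners the barrier in electronic energy at B3LYP-D3(BJ)/def2-SVP in the gas phase is 6.0 kcal/mol higher than counted from the separated molecules. Keep basis-set superposition in mind: with a double-zeta basis, partners that sit close use each other's basis functions, so the complex and the saddle point both come out a few kcal/mol too low relative to the separated molecules.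

Where does the step lead? The calculation finds a -39.0 kcal/mol reaction energy at ωB97M-V/def2-TZVP//B3LYP-D3(BJ)/def2-SVP in the gas phase, in electronic energy, between the minima at the two ends of the path. The step also shows a -33.3 kcal/mol reaction energy at B3LYP-D3(BJ)/def2-SVP in the gas phase, in electronic energy, between the minima at the two ends of the path.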